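`[CH2:7]=[N+:1]=[N-:5].FC(F)[C:2]#[CH:8]>>FC(F)[C:2]1=[CH:8][CH2:7][N:1]=[N:5]1`

`CC(=O)[CH:7]=[N+:1]=[N-:5].FC(F)[C:2]#[CH:8]>>CC(=O)[C@H:7]1[N:1]=[N:5][C:2](C(F)F)=[CH:8]1`

Read from left to right, both reactions drawn here are of one class: each is a 1,3-dipolar cycloaddition of a diazo compound to an alkyne.

Constant in both: the partner is a terminal alkyne, with one hydrogen on C8 and a difluoromethyl group on C2. Also constant is the diazo unit: C7 is double-bonded to N1 and N1 is double-bonded to N5, with the formal plus charge on N1 and the formal minus charge on N5.

Bond changes for both reactions: C7-C8 forms and N5-C2 forms, two new bonds that close the ring. C7-N1 drops to a single bond. C8-C2 is drawn triple in the alkyne and double in the product. N1-N5 is drawn double on both sides. No bond breaks outright.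

The one thing changed is the group on C7. The hydrogen member is diazomethane, with two hydrogens on C7. The acetyl member is diazoacetone: C7 bears one hydrogen and an acetyl group, attached through its carbonyl carbon. The varied group therefore sits directly on a reacting atom, the carbon that takes the new bond to C8.

Products: each is a five-membered ring of C7, N1, N5, C2 and C8, with double bonds N1-N5 and C8-C2 and the difluoromethyl group on C2. C7 is the saturated ring carbon: a methylene in the hydrogen member, and a stereocentre carrying the acetyl group in the acetyl member.

The energies in both media rest on the geometries optimised in the gas phase; a gap is called only where it is larger than 1.0 kcal/mol; the two barriers have the same kind of zero: the separated molecules; electronic energy and the level B3LYP-D3(BJ)/def2-SVP apply to every barrier here.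

The hydrogen member comes to a barrier of 9.6 kcal/mol in the gas phase, the acetyl member to one of 11.8 kcal/mol: the two lie 2.2 kcal/mol apart, and the hydrogen member has the lower barrier.

The hydrogen member's barrier stands at 9.6 kcal/mol and the acetyl member's at 14.0 kcal/mol in a conductor-like polarizable continuum model of acetonitrile: the two lie 4.4 kcal/mol apart, and the hydrogen member has the lower barrier.

From the gas phase to the conductor-like model of acetonitrile the hydrogen member's barrier moves by 0.0 kcal/mol and the acetyl member's by +2.2 kcal/mol; the gap between the two, counted as the acetyl member's barrier less the hydrogen member's, changes from +2.2 kcal/mol to +4.4 kcal/mol, by 2.2 kcal/mol.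

Taking the counted pairs of the class together, 326 pairs of 312 reactions, the sizes of the moves have these medians: 1.5 kcal/mol for a barrier, 0.6 kcal/mol for a gap; for eight of ten gaps the move is 1.4 kcal/mol or less; counted over the 225 pairs whose gap is called in the gas phase: the same order in the conductor-like model of acetonitrile in 203, the other order in 1, too close to call in 21; this pair is one of those counted.

If a further pair of this class is in question, the gap in the gas phase stands for the gap in the conductor-like model of acetonitrile, give or take 1.4 kcal/mol in eight cases of ten; a barrier by itself moves by 1.5 kcal/mol in the median, at least twice as far as a gap (0.6 kcal/mol); what is counted is what the change of medium does to a pair's gap, not the error of the continuum model.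

The gap of this pair moves by 2.2 kcal/mol, which lies beyond the 1.4 kcal/mol that covers eight cases of ten; and the order stands: the lower barrier is the hydrogen member's in the gas phase and in the conductor-like model of acetonitrile.

How often such an estimate holds was counted on some computed cases of the class; for further cases it may hold less often.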